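`[BH3-:9][NH3+:7].COC(=O)CC(C)(C)[CH:8]=[O:4]>>[BH2:9][NH2:7].COC(=O)CC(C)(C)[CH2:8][OH:4]`

`[BH3-:9][NH3+:7].CC(C)(c1ccco1)[CH:8]=[O:4]>>[BH2:9][NH2:7].CC(C)(c1ccco1)[CH2:8][OH:4]`

One class holds both reactions shown: taken from left to right as drawn, either one is a transfer of two hydrogens from an amine borane to a carbonyl group.

The single change between the two structures is one group: a (methoxycarbonyl)methyl group in the (methoxycarbonyl)methyl member, a 2-furyl group in the 2-furyl member. On the left-hand side of each reaction stand two molecules. One is the amine borane, with B9 bonded to N7, H9 on B9 and H7 on N7, and with a formal negative charge at boron and a formal positive charge at nitrogen. The other is an aldehyde whose carbonyl group joins C8 to O4. On the right-hand side stand a neutral molecule of B9 and N7, with two hydrogens on each of these atoms, and a primary alcohol with its hydroxyl group on C8. The right-hand side has two bonds that the left-hand side lacks, H7-O4 and H9-C8. Two bonds are gone, H7-N7 and B9-H9. C8-O4 drops to a single bond. On both sides the changed group stands further off than the neighbours of the atoms whose bonds change: it is bonded to the carbon next to C8, two bonds from C8. In the (methoxycarbonyl)methyl member a methylene carbon makes that link, with the ester function beyond it; in the 2-furyl member a ring carbon next to the ring oxygen makes it.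

The level B3LYP-D3(BJ)/def2-SVP and electronic energy are common to the four reaction energies; lower means more negative or less positive, and a lower member is named only where the two differ by more than 1.0 kcal/mol; for both members the reaction energy is taken between the separate, relaxed molecules of the two sides, right-hand side less left-hand side; structures are not part of the comparison: reactants and products are the gas-phase ones in both media. The reaction energies in the gas phase are -25.0 kcal/mol (the (methoxycarbonyl)methyl member) and -23.9 kcal/mol (the 2-furyl member); the two differ by 1.1 kcal/mol, with the (methoxycarbonyl)methyl member the lower. Taken in a conductor-like polarizable continuum model of acetonitrile, the reaction energy is -13.3 kcal/mol in the (methoxycarbonyl)methyl member's case and -12.6 kcal/mol in the 2-furyl member's: too close to call, the difference being 0.7 kcal/mol. Subtracting the (methoxycarbonyl)methyl member's reaction energy from the 2-furyl member's gives the energy of a formal exchange: the 2-furyl member's reaction forwards, the (methoxycarbonyl)methyl member's backwards. The step from the gas phase to the conductor-like model of acetonitrile changes the reaction energy of the (methoxycarbonyl)methyl member by +11.7 kcal/mol and that of the 2-furyl member by +11.3 kcal/mol; the difference was +1.1 kcal/mol and becomes +0.7 kcal/mol: a change of 0.4 kcal/mol. Within the class (271 counted pairs from 249 reactions), the median sizes are 10.4 kcal/mol for the shift of a reaction energy and 0.6 kcal/mol for the change of a difference; in eight pairs out of ten the change stays at 1.3 kcal/mol or less; 198 pairs can be ranked in the gas phase, and in the conductor-like model of acetonitrile the ranking is unchanged in 183, reversed in 1 and lost, as too close, in 14; this pair was itself counted. For one more pair from the class, take the difference as it stands in the gas phase and use that value in the conductor-like model of acetonitrile: eight pairs out of ten stay within 1.3 kcal/mol; of the 198 ranked pairs the ranking survives in 183; for a single reaction energy the median shift is 10.4 kcal/mol, two times the difference's 0.6 kcal/mol or more; what is measured is the change of medium, not the error of the continuum model. The rule, applied to this pair, misses by 0.4 kcal/mol, within the 1.3 kcal/mol allowed; the (methoxycarbonyl)methyl member lies lower in the gas phase, while in the conductor-like model of acetonitrile no lower member can be named.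

How often such an estimate holds was counted on some computed cases of the class; for further cases it may hold less often.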